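`CS(=O)(=O)[N:7]=[N+:1]=[N-:6].NC(=O)[CH:5]=[CH2:3]`

The ring in which the bonds change has five atoms: N7, N1 and N6 of `CS(=O)(=O)[N:7]=[N+:1]=[N-:6]`, and C5 and C3 of `NC(=O)[CH:5]=[CH2:3]`. N7 is the nitrogen that bears the methanesulfonyl group, N6 is the terminal nitrogen, and N1 stands between them. C5 carries the carboxamide group, and C3 is the methylene end. The two molecules can meet in two ways, and each way closes the ring with two new bonds.

One way is the substituted carbon at substituted nitrogen path, drawn as `CS(=O)(=O)[N:7]=[N+:1]=[N-:6].NC(=O)[CH:5]=[CH2:3]>>CS(=O)(=O)[N:7]1[N:1]=[N:6][CH2:3][C@H:5]1C(N)=O`: N7-C5 forms and N6-C3 forms. The other is the substituted carbon at terminal nitrogen path, drawn as `CS(=O)(=O)[N:7]=[N+:1]=[N-:6].NC(=O)[CH:5]=[CH2:3]>>CS(=O)(=O)[N:7]1[N:1]=[N:6][C@@H:5](C(N)=O)[CH2:3]1`: N7-C3 forms and N6-C5 forms. The products are the two regioisomeric rings `CS(=O)(=O)[N:7]1[N:1]=[N:6][CH2:3][C@H:5]1C(N)=O` and `CS(=O)(=O)[N:7]1[CH2:3][C@H:5](C(N)=O)[N:6]=[N:1]1`. In one of them the carbon with the carboxamide group is bonded to N7, and in the other it is bonded to N6. In both drawings N7-N1 drops to a single bond, and the carbon-carbon double bond drops to a single bond.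

Three questions stand open. How far have the new bonds come at each saddle point? What barrier does each path show? And where do the two transition states differ in the charges on the reacting atoms?

Both saddle points contain the five-atom ring, and both have the s-cis arrangement at the carbonyl group on C5. To follow the new bonds, a convention is needed. Charges are IAO charges and bond orders are Wiberg bond orders in the IAO basis, at B3LYP-D3(BJ)/def2-SVP. On the path that joins C5 to N7, N7-C5 stands at 31% of its change in bond order at the transition state of the substituted carbon at substituted nitrogen path, and N6-C3 stands at 42% of its change in bond order. On the path that joins C3 to N7, N7-C3 stands at 40% of its change in bond order at the transition state of the substituted carbon at terminal nitrogen path, and N6-C5 stands at 33% of its change in bond order. As for the position of the saddle points along the reaction, the transition state is early in both paths.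

The height of each saddle point is the next question. Unless something else is named, an energy here is an electronic energy at ωB97M-V/def2-TZVP on geometries from B3LYP-D3(BJ)/def2-SVP in the gas phase and a barrier is counted from the separated molecules. In the calculation, the barrier in electronic energy above the separated molecules at ωB97M-V/def2-TZVP//B3LYP-D3(BJ)/def2-SVP in the gas phase on the substituted carbon at substituted nitrogen path, 15.5 kcal/mol, and that on the substituted carbon at terminal nitrogen path, 14.6 kcal/mol, are about the same. Put as a gap between the two saddle points, the barrier in electronic energy above the separated molecules at ωB97M-V/def2-TZVP//B3LYP-D3(BJ)/def2-SVP in the gas phase of the substituted carbon at terminal nitrogen path and that of the substituted carbon at substituted nitrogen path lie 0.9 kcal/mol apart, which counts as about the same. On the choice between the paths, the substituted carbon at terminal nitrogen path and the substituted carbon at substituted nitrogen path lie too close to name a winner.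

What sets the two transition states apart? The place to begin is the nitrogen with the methanesulfonyl group, which meets a different carbon in each path. Here the charge on N7 at the transition state of the substituted carbon at terminal nitrogen path, -0.41 e, is more positive than that at the transition state of the substituted carbon at substituted nitrogen path, -0.45 e. The terminal nitrogen comes next, and the charge on N6 at the transition state of the substituted carbon at substituted nitrogen path, -0.11 e, and that at the transition state of the substituted carbon at terminal nitrogen path, -0.13 e, are about the same.

The carbons carry charges of their own at the saddle points. The path that joins C5 to N7 shows C5 with a charge of -0.14 e at the transition state of the substituted carbon at substituted nitrogen path and C3 with a charge of -0.25 e. The path that joins C3 to N7 shows C3 with a charge of -0.20 e at the transition state of the substituted carbon at terminal nitrogen path and C5 with a charge of -0.22 e.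

The two rings themselves remain to be compared. How do they stand in energy against the starting molecules? For the two products, the reaction energy in electronic energy between the separate, relaxed molecules of the two sides at ωB97M-V/def2-TZVP//B3LYP-D3(BJ)/def2-SVP in the gas phase on the substituted carbon at terminal nitrogen path, -30.0 kcal/mol, is higher than that on the substituted carbon at substituted nitrogen path, -32.3 kcal/mol.

One further comparison concerns the calculation that supplied the geometries. There, the barrier in electronic energy above the separated molecules at B3LYP-D3(BJ)/def2-SVP in the gas phase on the substituted carbon at substituted nitrogen path, 7.0 kcal/mol, and that on the substituted carbon at terminal nitrogen path, 6.9 kcal/mol, are about the same.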